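`C[C:1](C)=[C:5]=O.C[C:4]#[C:2]Br`

Two methyl groups sit on C1 of the ketene `C[C:1](C)=[C:5]=O`, next to C5, which carries the oxygen, and the alkyne `C[C:4]#[C:2]Br` has a methyl group on C4 and a bromine atom on C2. The reaction as drawn is `C[C:1](C)=[C:5]=O.C[C:4]#[C:2]Br>>C[C:1]1(C)[C:5](=O)[C:4](C)=[C:2]1Br`. The step drawn here, read from left to right, is a [2+2] cycloaddition of a ketene with an alkyne to a cyclobutenone. The product side holds one molecule, `C[C:1]1(C)[C:5](=O)[C:4](C)=[C:2]1Br`. Two bonds are new in it: C1-C2 joins the carbon with the two methyl groups to the carbon with the bromine atom, and C5-C4 joins the carbonyl carbon to the alkyne carbon with the methyl group. Neither reactant loses a whole bond as drawn: C1-C5 drops to a single bond, and C4-C2 drops from a triple to a double bond. C1 ends as a quaternary ring carbon, and the bromine atom ends on an alkene carbon of the ring. Throughout this class two molecules become one; the two reaction energies told here are taken between the separate, relaxed molecules of the two sides, as the product side's energy less the reactant side's; a single level serves throughout, B3LYP-D3(BJ)/def2-SVP in the gas phase, for geometries and harmonic frequencies too; free energies are for ideal gases at 298.15 K, each species at 1 atm. This step's reaction energy is -54.1 kcal/mol in electronic energy and -38.8 kcal/mol in free energy: a correction of +15.3 kcal/mol. +12.9 kcal/mol is the entropy term by itself: two freely moving molecules have become one, which trades translation and rotation for vibration; the rest of the correction, +2.4 kcal/mol, is zero-point energy and thermal enthalpy. Over all 22,021 computed steps in which two molecules become one, whatever their class, none larger than 28 non-hydrogen atoms, the corrections centre on a median of +18.1 kcal/mol, with four in five between +16.1 kcal/mol and +19.7 kcal/mol; for a step whose class is not counted, that gives: electronic reaction energy plus 18.1 kcal/mol, margin 2.0 kcal/mol. That margin comes from the classes counted, most of them cycloadditions, and does not hold for every class: many steps that join two molecules add only about 15 kcal/mol. In this one class 76 steps are counted: median correction +15.9 kcal/mol, four fifths of them between +15.0 kcal/mol and +17.3 kcal/mol; this step lies inside that range. The class's rule gives a further step's reaction energy in free energy as its electronic reaction energy plus 15.9 kcal/mol, give or take 1.4 kcal/mol, that range's farthest reach from its median; what the margin covers is the correction's spread, not the error of a reaction energy. On this step the coarser rule gives -36.0 kcal/mol against -38.8 kcal/mol computed: 2.8 kcal/mol apart, outside the coarser rule's margin of 2.0 kcal/mol. Worked with the class's median, -54.1 kcal/mol plus 15.9 kcal/mol comes to -38.2 kcal/mol, 0.6 kcal/mol from the computed -38.8 kcal/mol, inside the class's margin of 1.4 kcal/mol; the nearer estimate is the class's.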